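The reactant in `O=[C:4]1[O:9][CH2:5][C@@H:7]1Cl>>O=[C:4]=[O:9].Cl[CH:7]=[CH2:5]` has a chlorine and a hydrogen on C7, two hydrogens on C5 and an exocyclic carbonyl oxygen on C4. O9 is the ester oxygen, bonded to C4 and to C5. C7 is bonded to C4 and to C5 as well, so C4, O9, C5 and C7 close a four-membered ring.

What lies next to each ring bond? The chlorine stands on C7, at one end of C7-C4, and the carbonyl oxygen stands on C4, at the other end. The methylene carbon C5 lies between O9 and C7, and so it carries the ring's carbon-oxygen single bond on one side and its link to the chlorine-bearing carbon on the other.

Which bonds have to go? The two sides of the reaction settle this. Carbon dioxide holds C4, O9 and the carbonyl oxygen, and chloroethene holds C7, C5 and the chlorine. No bond joins the two products, so C7-C4 and C5-O9 break. Two bonds break here, and none forms.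

What becomes of the two ring bonds that remain? C7-C5 rises to a double bond, and this makes the chlorine-bearing alkene. O9-C4 rises to a double bond, and this completes carbon dioxide.

What stays as it was? The chlorine remains on C7, C7 keeps its one hydrogen and C5 keeps its two. Every species is drawn neutral, with no formal charges. As drawn, C7 bears four different groups and is a stereocentre, and in the alkene that stereocentre is lost.

How high is the saddle point that links this ring to the two fragments?

Energies are electronic, at B3LYP-D3(BJ)/def2-SVP; the barrier is counted from the minimum at the reactant end of the path; each number in a solvent rests on single points at the gas-phase geometries and is set against the gas phase; 0.5 kcal/mol or less counts as about the same. The calculation assigns the fragmentation a barrier of 41.3 kcal/mol in the gas phase.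

With the conductor-like model, acetonitrile lowers the barrier by 1.0 kcal/mol; toluene lowers it by 0.5 kcal/mol: the second counts as about the same as in the gas phase. With SMD, acetonitrile lowers the barrier by 0.9 kcal/mol; toluene lowers it by 0.2 kcal/mol: the second counts as about the same as in the gas phase. For each solvent the two continuum models, the conductor-like one and SMD, give barriers within 0.5 kcal/mol of each other.

By charge is meant the IAO charge. The labelled atoms are C4, O9, C5 and C7, the atoms of the ring as drawn; at them C7-C4 and C5-O9 break, and C7-C5 and O9-C4 each rise to a double bond. At the transition state the labelled atoms bear 0.28 e more charge, signs aside, than at the reactant end of the path. Of every 100 steps computed alike whose labelled atoms bear over 0.10 e more charge, signs aside, at the transition state, acetonitrile in the conductor-like model lowers the barrier in 64, leaves it about the same in 20 and raises it in 16: this step is one of the 64 with the lower barrier; in SMD acetonitrile lowers this step's barrier.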